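In `Clc1ccccc1[C:5]#[N+:9][O-:3].C[C:6](C)=[CH2:8]>>C[C:6]1(C)[O:3][N:9]=[C:5](c2ccccc2Cl)[CH2:8]1` the bonds to be made are C5-C8 and O3-C6. As drawn, from left to right, this step is a 1,3-dipolar cycloaddition of a nitrile oxide to an alkene. The nitrile oxide is drawn as a chain of three atoms, C5, N9 and O3, with a triple bond C5-N9, a formal positive charge on N9 and a formal negative charge on O3. C5 bears a phenyl ring, and a chlorine atom stands on the ring carbon next to the one joined to C5. The alkene has the double bond C8-C6. C8, the atom that bonds to C5, is a methylene end with two hydrogens; C6, the atom that bonds to O3, carries two methyl groups. C8-C6 drops to a single bond, and C5-N9 is drawn as a double bond in the product. The product is a five-membered ring of C5, C8, C6, O3 and N9, and it carries no formal charges. Barriers are told in electronic energy, at B3LYP-D3(BJ)/def2-SVP; a solvent model enters by single points alone, on the geometries optimised in the gas phase; as its zero a barrier has the separated molecules. For this step the calculation gives a barrier of 9.0 kcal/mol in the gas phase and of 10.3 kcal/mol in a conductor-like polarizable continuum model of acetonitrile, and the shift is +1.3 kcal/mol. With 1,540 steps of this class counted, the median shift of the barrier is +1.6 kcal/mol; eight of ten lie between +0.8 kcal/mol and +3.0 kcal/mol; this step is one of the counted; it lies within that span. Should a further step of the class come up, the class's rule gives that step's barrier in the conductor-like model of acetonitrile as the one in the gas phase plus 1.6 kcal/mol, plus or minus 1.4 kcal/mol, the farthest that the span runs from its median; the margin takes up the spread of the shift: how near a continuum model comes to a real solvent is another matter; at 1.4 kcal/mol the margin is over half of the median's 1.6 kcal/mol: the rule says which way the barrier shifts rather than how far. On the present step 9.0 kcal/mol plus 1.6 kcal/mol comes out at 10.6 kcal/mol, and the calculation in the conductor-like model of acetonitrile has 10.3 kcal/mol, a distance of 0.3 kcal/mol, inside the margin; had nothing been added, 1.3 kcal/mol would lie between the two.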